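Which carbon of the triple bond in `CC(C)([N+](=O)[O-])[C:9]#[CH:2]` takes the sulfur when `C[S:8][OH:3]` adds across it? The triple bond joins C2, the terminal carbon with its single hydrogen, to C9, which is bonded to a quaternary carbon bearing two methyl groups and the nitro group. In the other molecule, S8 carries a methyl group and O3, and O3 carries H3. Each mode of addition moves H3 from O3 to one carbon of the triple bond and attaches S8 to the other carbon, so two bonds form, one breaks, the bond between C2 and C9 drops to a double bond, and the bond between S8 and O3 rises to a double bond.

One path joins S8 to C2 and hands H3 to C9: `CC(C)([N+](=O)[O-])[C:9]#[CH:2].C[S:8][OH:3]>>CC(C)([N+](=O)[O-])/[CH:9]=[CH:2]/[S@@:8](C)=[O:3]`. The other path swaps the two carbons, joining S8 to C9 and handing H3 to C2: `CC(C)([N+](=O)[O-])[C:9]#[CH:2].C[S:8][OH:3]>>CC(C)([N+](=O)[O-])[C:9](=[CH2:2])[S@@:8](C)=[O:3]`. The two products are isomers, and in both of them S8 still bears its methyl group and O3. In the product of the C2-S8 path, each carbon of the double bond carries one hydrogen, and sulfur and the quaternary carbon stand on different carbons. In the product of the C9-S8 path, sulfur and the quaternary carbon share C9, and C2 ends as a methylene end. Three questions stay open. What do the two transition states look like? How high is each barrier? In what respects do the two transition states differ?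

The geometries come first, with the three changing bonds read side by side. The structure that joins S8 to C2 has C9-H3 at 1.56 Å and C2-S8 at 2.32 Å and O3-H3 at 1.09 Å at the transition state of the sulfur at less substituted carbon path. Its rival, joining S8 to C9, has C2-H3 at 1.50 Å and C9-S8 at 2.35 Å and O3-H3 at 1.12 Å at the transition state of the sulfur at more substituted carbon path.

Now the energies. Unless something else is named, an energy here is an electronic energy at ωB97M-V/def2-TZVP on geometries from B3LYP-D3(BJ)/def2-SVP in the gas phase, and a barrier is counted from the separated molecules. Does the choice of carbon show in the height of the barrier? From the sulfur at less substituted carbon path to the sulfur at more substituted carbon path the barrier in electronic energy above the separated molecules at ωB97M-V/def2-TZVP//B3LYP-D3(BJ)/def2-SVP in the gas phase goes down by 1.8 kcal/mol, from 10.6 kcal/mol to 8.8 kcal/mol. At this fork, the sulfur at more substituted carbon path is favoured over the sulfur at less substituted carbon path, of the paths computed. And the two products? The reaction energy in electronic energy between the separate, relaxed molecules of the two sides at ωB97M-V/def2-TZVP//B3LYP-D3(BJ)/def2-SVP in the gas phase on the sulfur at more substituted carbon path, -32.1 kcal/mol, is higher than that on the sulfur at less substituted carbon path, -33.9 kcal/mol.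

What separates the two transition states? By bond order is meant the Wiberg bond order in the IAO basis, by charge the IAO charge, at B3LYP-D3(BJ)/def2-SVP. Where on its path does each structure stand? The transition state is early in both paths. Which of the changing bonds has come furthest in the structure that joins S8 to C2? C2-S8 is further along than C9-H3 at the transition state of the sulfur at less substituted carbon path, and at the transition state of the sulfur at less substituted carbon path, O3-H3 is less advanced than C2-S8. For the two bonds to H3, O3-H3 and C9-H3 are about equally far along at the transition state of the sulfur at less substituted carbon path. The structure that joins S8 to C9 comes next, with H3 again between two atoms: at the transition state of the sulfur at more substituted carbon path, C2-H3 and O3-H3 are about equally far along. For its bond to sulfur, C9-S8 is further along than O3-H3 at the transition state of the sulfur at more substituted carbon path.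

The atoms brought in by the sulfur partner offer one line of comparison: the two paths are about the same in the O3-H3 distance, the charge on S8, the charge on O3 and the charge on H3, all at the transition state. The two carbons of the former triple bond offer another. How is charge shared between them? The structure that joins S8 to C2 holds -0.20 e on C9 at the transition state of the sulfur at less substituted carbon path and -0.20 e on C2. The structure that joins S8 to C9 holds -0.34 e on C2 at the transition state of the sulfur at more substituted carbon path and -0.06 e on C9.

One pair of barriers remains: the barrier in electronic energy above the separated molecules at B3LYP-D3(BJ)/def2-SVP in the gas phase on the sulfur at more substituted carbon path, 2.2 kcal/mol, is lower than that on the sulfur at less substituted carbon path, 5.4 kcal/mol.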